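How do these two small molecules end up as a single ring?

That is a good thing to ask, and we can take it slowly. Let us begin at the reactant end of the path, with the structures as drawn: `C/[N+:1]([CH2-:9])=[CH:4]\C#N.C[N:7]=[CH2:3]>>C[N:1]1[CH2:9][CH2:3][N:7](C)[CH:4]1C#N`. The step drawn here, read from left to right, is a 1,3-dipolar cycloaddition of an azomethine ylide to an imine.

Look at the left side. One molecule, `[CH2-:9]/[N+:1](C)=[CH:4]/C#N`, has N1 at its centre, with the positive formal charge and a methyl group. N1 is double-bonded to C4, which bears a hydrogen and the cyano group, and single-bonded to C9, a methylene end with the negative formal charge. The other molecule, `[CH2:3]=[N:7]C`, has a methyl group on N7, and N7 is double-bonded to C3, a methylene carbon.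

On the right stands `C[N:1]1[CH2:9][CH2:3][N:7](C)[CH:4]1C#N`, a ring of five atoms, three carbons and two nitrogens, with no formal charge anywhere. Going round it, we meet N1, C9, C3, N7 and C4, and then N1 again. Both methyl groups stay on their nitrogens, and the cyano group stays on C4. Two bonds form: C4-N7 and C9-C3.

Now two conventions for the numbers. What follows is electronic energy at B3LYP-D3(BJ)/def2-SVP in the gas phase, with each barrier counted from the complex of the two partners, wherever nothing else is named. The bond orders are of Wiberg's kind, in the IAO basis. In the drawing, N7-C3 and N1-C4 each drop to a single bond.

Now look at the pairs C4 with N7 and C9 with C3: 25% of the way along the stretch of the path in which the bonds change, the electronic energy at B3LYP-D3(BJ)/def2-SVP in the gas phase lies 6.4 kcal/mol above the complex of the two partners; C4-N7 measures 2.47 Å (bond order 0.16), C9-C3 measures 2.33 Å (0.24).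

Where does the transition state for closing C4-N7 and C9-C3 lie? The transition state comes at 37% of the stretch of the path in which the bonds change. Its shape is endo: the methyl group on N7, the partner imine's nitrogen, points to the side of the dipole's middle atom, N1.

How high is the barrier to forming C4-N7 and C9-C3? The calculation gives a barrier of 7.7 kcal/mol in electronic energy above the complex of the two partners at B3LYP-D3(BJ)/def2-SVP in the gas phase, and beside it stands a barrier of 9.7 kcal/mol in electronic energy above the complex of the two partners at ωB97M-V/def2-TZVP//B3LYP-D3(BJ)/def2-SVP in the gas phase.

How far has the pair C4-N7 and C9-C3 come at the transition state? At the transition state the two forming bonds stand, on average, at 32% of their change in bond order; under 40% counts as early and over 60% as late, so it is early; the per cent of the stretch measures something else, the place on the way. The path runs in one stage.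

Now look again at C4-N7 and C9-C3: 98% of the way along the stretch of the path in which the bonds change, the electronic energy at B3LYP-D3(BJ)/def2-SVP in the gas phase lies 32.2 kcal/mol below the complex of the two partners; C4-N7 measures 1.57 Å (bond order 0.91), C9-C3 measures 1.56 Å (0.97).

From the point at 98% of that stretch the energy has 10.6 kcal/mol yet to fall to the minimum at the product end of the path. In the calculation, the step as drawn has a reaction energy that comes to -42.8 kcal/mol in electronic energy between the minima at the two ends of the path at B3LYP-D3(BJ)/def2-SVP in the gas phase.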